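Two bonds have to break in `COc1ccc([C:3]2=[CH:9][C@H:4](C)[N:8]=[N:5][CH2:2]2)cc1>>COc1ccc([C:3](/[CH:9]=[CH:4]\C)=[CH2:2])cc1.[N:8]#[N:5]`: C4-N8 and C2-N5. No bond forms between atoms that were apart in the reactant.

The reactant `COc1ccc([C:3]2=[CH:9][C@H:4](C)[N:8]=[N:5][CH2:2]2)cc1` is a six-membered ring. C3 carries the methoxyphenyl group and is joined by a double bond to C9. C4 carries the methyl group and stands between C9 and N8. C2 is a methylene group between C3 and N5, and N5 and N8 share a double bond.

What do the two breaking bonds leave behind? The two nitrogen atoms depart as dinitrogen, and N5-N8 rises from a double to a triple bond. The four carbon atoms stay linked as a chain: C4-C9 rises to a double bond, C3-C2 rises to a double bond, and C9-C3 drops to a single bond.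

The step drawn here, read from left to right, is a retro-Diels-Alder loss of dinitrogen from a 3,6-dihydropyridazine to a diene.

That settles what happens to the bonds, and a number remains open. How high is the barrier, from which point is it counted, and at which level of theory?

For the energies that now come, barriers are counted from the reactant at its lowest located minimum; unless something else is named they are given in electronic energy, in the gas phase, at ωB97M-V/def2-TZVP//B3LYP-D3(BJ)/def2-SVP. The step faces a barrier in electronic energy above the reactant at its lowest located minimum at ωB97M-V/def2-TZVP//B3LYP-D3(BJ)/def2-SVP in the gas phase that comes to 18.5 kcal/mol.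

Is that the one possible starting point? One molecule stands on the left of the arrow, so there are no separated partners to count from. The path, however, begins at a minimum of its own at the reactant end. Counted from there, the calculation has a barrier in electronic energy above the minimum at the reactant end of the path at ωB97M-V/def2-TZVP//B3LYP-D3(BJ)/def2-SVP in the gas phase that comes to 16.8 kcal/mol.

Next comes the level of theory. What does the same saddle point cost under each method on hand? Keeping the structures of the saddle point and of the minima on both sides as B3LYP-D3(BJ)/def2-SVP gave them, the barrier in electronic energy above the reactant at its lowest located minimum in the gas phase is 14.6 kcal/mol at B3LYP-D3(BJ)/def2-SVP, 17.7 kcal/mol at M06-2X/6-31G(d), 18.8 kcal/mol at ωB97X-D/6-311+G(d,p), 20.6 kcal/mol at ωB97X-D/def2-SVP and 18.5 kcal/mol at ωB97M-V/def2-TZVP.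

How far does each of three of these methods stand from the level that supplied the geometry? Take the first pair: in electronic energy in the gas phase, the change from B3LYP-D3(BJ)/def2-SVP to M06-2X/6-31G(d)//B3LYP-D3(BJ)/def2-SVP raises the barrier, counted from the reactant at its lowest located minimum, by 3.1 kcal/mol. Then, with the second, in electronic energy in the gas phase, the change from B3LYP-D3(BJ)/def2-SVP to ωB97X-D/6-311+G(d,p)//B3LYP-D3(BJ)/def2-SVP raises the barrier, counted from the reactant at its lowest located minimum, by 4.2 kcal/mol. Finally, with the third, in electronic energy in the gas phase, the change from B3LYP-D3(BJ)/def2-SVP to ωB97X-D/def2-SVP//B3LYP-D3(BJ)/def2-SVP raises the barrier, counted from the reactant at its lowest located minimum, by 6.1 kcal/mol.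

Where does the step lead? At the far end of the path stand the diene `C=C(/C=C\C)c1ccc(OC)cc1` and dinitrogen `N#N`.

The step has a reaction energy in electronic energy between the minima at the two ends of the path at B3LYP-D3(BJ)/def2-SVP in the gas phase that comes to -31.4 kcal/mol.

The path shows a reaction energy in electronic energy between the minima at the two ends of the path at ωB97M-V/def2-TZVP//B3LYP-D3(BJ)/def2-SVP in the gas phase that comes to -36.0 kcal/mol.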